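Start with what the drawing holds: `CS[C:9](=[S:6])[O:7][C:1](C)(C)[CH2:4]C(=O)C(F)(F)F>>CS[C:9]([SH:6])=[O:7].C[C:1](C)=[CH:4]C(=O)C(F)(F)F`. C1 carries two methyl groups and O7. Its neighbour C4 carries H4 and a carbonyl group that bears a trifluoromethyl group. O7 leads on to C9, which holds the doubly bonded S6 and a methyl group attached through sulfur. As drawn, from left to right, this step is a Chugaev elimination. The drawing has H4-S6 form, while H4-C4 and C1-O7 break. In the same step, C4-C1 rises to a double bond, O7-C9 rises to a double bond, and C9-S6 drops to a single bond. At the transition state the reacting atoms form a ring of six atoms.

How high is the barrier of this step? And what has to be known before such a number means anything? A sceptic asks which kind of energy is quoted and where the count starts. The convention comes first: unless something else is named, an energy here is an electronic energy at ωB97M-V/def2-TZVP on geometries from B3LYP-D3(BJ)/def2-SVP in the gas phase and a barrier is counted from the reactant at its lowest located minimum. For the bare electronic energy, the step has a 33.2 kcal/mol barrier at ωB97M-V/def2-TZVP//B3LYP-D3(BJ)/def2-SVP in the gas phase, in electronic energy, above the reactant at its lowest located minimum.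

What remains once zero-point energy enters? The step then has a 28.5 kcal/mol barrier at ωB97M-V/def2-TZVP//B3LYP-D3(BJ)/def2-SVP in the gas phase, in electronic energy with zero-point energy, above the reactant at its lowest located minimum. Enthalpy is the next kind to ask about, and it brings a 28.7 kcal/mol barrier at ωB97M-V/def2-TZVP//B3LYP-D3(BJ)/def2-SVP in the gas phase, in enthalpy, above the reactant at its lowest located minimum.

The free energy of activation is the free-energy difference between the saddle point and the starting minimum. With harmonic modes, the calculation arrives at a 27.6 kcal/mol barrier at ωB97M-V/def2-TZVP//B3LYP-D3(BJ)/def2-SVP in the gas phase, in free energy (harmonic, 1 atm), above the reactant at its lowest located minimum. Does the treatment of the low modes matter? Handled after Grimme, they give a 28.0 kcal/mol barrier at ωB97M-V/def2-TZVP//B3LYP-D3(BJ)/def2-SVP in the gas phase, in free energy (low modes after Grimme, 1 atm), above the reactant at its lowest located minimum. Which standard state was assumed? Changing it for the harmonic modes gives a 27.6 kcal/mol barrier at ωB97M-V/def2-TZVP//B3LYP-D3(BJ)/def2-SVP in the gas phase, in free energy (harmonic, 1 M), above the reactant at its lowest located minimum. With the low modes after Grimme, the same change gives a 28.0 kcal/mol barrier at ωB97M-V/def2-TZVP//B3LYP-D3(BJ)/def2-SVP in the gas phase, in free energy (low modes after Grimme, 1 M), above the reactant at its lowest located minimum.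

From where is all this counted? One molecule reacts here, so the count starts from that molecule. The minimum at the reactant end of the path is a starting point of its own, and from it comes a 33.2 kcal/mol barrier at ωB97M-V/def2-TZVP//B3LYP-D3(BJ)/def2-SVP in the gas phase, in electronic energy, above the minimum at the reactant end of the path.

Where does the step lead? The path closes with a -1.5 kcal/mol reaction energy at B3LYP-D3(BJ)/def2-SVP in the gas phase, in electronic energy, between the minima at the two ends of the path. The step shows a 2.2 kcal/mol reaction energy at ωB97M-V/def2-TZVP//B3LYP-D3(BJ)/def2-SVP in the gas phase, in electronic energy, between the minima at the two ends of the path.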